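`C[N+:7](C)(C)[N-:1][C:5](=[O:9])[c:6]1cccc(C#N)c1`

Which of the bonds C6-N1, C6-C5 and N1-N7 have to be made, and which have to be broken? You can read that off the reaction as drawn: `C[N+:7](C)(C)[N-:1][C:5](=[O:9])[c:6]1cccc(C#N)c1>>C[N:7](C)C.N#Cc1ccc[c:6]([N:1]=[C:5]=[O:9])c1`.

The step drawn here, read from left to right, is a Curtius-type rearrangement of an N-acyl aminimide, the carbon group passing from the acyl carbon to nitrogen as the tertiary amine leaves.

What stands on the left? You have one molecule, with formal charges of opposite sign on two bonded nitrogens. N7 bears three methyl groups and the plus charge. N1 bears the minus charge, and its other bond goes to C5. C5 is a carbonyl carbon, with a double bond to O9 and a single bond to C6. C6 belongs to a benzene ring. A cyano group stands on that ring, meta to C6, with one ring carbon between the two points of attachment.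

What stands on the right? You have two neutral molecules. One is trimethylamine, which is N7 with its three methyl groups and no bond to any other heavy atom. The other is an aryl isocyanate, the same cyano-bearing ring with a chain of N1, C5 and O9 on C6.

Now the bonds. Which one is new? C6-N1 forms. Which ones are gone? C6-C5 breaks, and N1-N7 breaks. Look next at the atoms in the middle of the chain. C5-N1 is drawn single on the left and rises to a double bond on the right. On the right, C5 has just two neighbours, N1 and O9, each joined by a double bond. N1 also has two neighbours there, C5 and C6. You can see what has changed at C6: its partner outside the ring is a carbon on the left and a nitrogen on the right.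

Electronic energies in the gas phase are used throughout; one set of geometries, optimised at B3LYP-D3(BJ)/def2-SVP, serves both levels; each reaction energy is taken between the separate, relaxed molecules of the two sides.

At M06-2X/def2-TZVP this step's reaction energy is -13.5 kcal/mol; at ωB97M-V/def2-TZVP it is -12.4 kcal/mol, a shift of +1.1 kcal/mol.

Among the 33 steps counted for this class, the median shift is +1.1 kcal/mol and eight of ten fall between +0.7 kcal/mol and +1.3 kcal/mol; this step is among those counted and lies inside that span.

With a further step of this class in hand, add 1.1 kcal/mol to its reaction energy at M06-2X/def2-TZVP to estimate the one at ωB97M-V/def2-TZVP, with a margin of 0.4 kcal/mol, that span's farthest reach from its median; it is the shift's spread that the margin measures: how near either level comes to the true value is another matter.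

Worked on this step, -13.5 kcal/mol plus 1.1 kcal/mol makes -12.4 kcal/mol: the value at ωB97M-V/def2-TZVP, to the tenth; the rule aside, 1.1 kcal/mol separates the value at M06-2X/def2-TZVP from the value at ωB97M-V/def2-TZVP.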